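Student: An azide with a fluorinated ring meets an alkyne with a furan on it, and two triazoles can form. How do I think through the two paths, and how high is each barrier?

Tutor: Begin with the drawing, before any energy. In `[N-:3]=[N+:6]=[N:4]c1c(F)c(F)c(F)c(F)c1F` a benzene ring with five fluorines sits on N4, N6 stands in the middle of the azide chain, and N3 at its free end carries nothing. In `[CH:2]#[C:9]c1ccoc1` a furan ring sits on C9 through one of its ring carbons, and C2 at the other end of the triple bond carries a hydrogen. So each molecule has one reacting end with a ring on it and one end without.

These ends can pair up in two ways. One pairing, drawn as `Fc1c(F)c(F)c([N:4]=[N+:6]=[N-:3])c(F)c1F.c1cc([C:9]#[CH:2])co1>>Fc1c(F)c(F)c(-[n:4]2[n:6][n:3][cH:2][c:9]2-c2ccoc2)c(F)c1F`, forms N4-C9 and N3-C2 in the same step. The two rings then stand on neighbouring ring atoms of `Fc1c(F)c(F)c(-[n:4]2[n:6][n:3][cH:2][c:9]2-c2ccoc2)c(F)c1F`, and this is the substituted carbon at substituted nitrogen path. The other pairing forms N4-C2 and N3-C9 in the same step. It gives `Fc1c(F)c(F)c(-[n:4]2[cH:2][c:9](-c3ccoc3)[n:3][n:6]2)c(F)c1F`, with C2 between the two rings, and this is the substituted carbon at terminal nitrogen path. Each product has a new five-membered ring of three nitrogens and two carbons.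

Here is what one would expect from the structures alone. The forecaster reasoned that the fluorinated ring would make the azide the electron-poor molecule. It thought that the furan would make the alkyne the electron-rich one. The main orbital interaction should then run from the filled orbital of the alkyne to the empty orbital of the azide. The empty orbital was thought to have its largest coefficient on N3. The filled orbital was thought to have its larger coefficient on C2. Matching these two atoms should favour N3-C2 and N4-C9. The forecaster argued that the two rings would come close on that path at some cost. The forecaster judged that the electronic match would outweigh that cost. The forecaster expected that the substituted carbon at substituted nitrogen path would have the lower barrier.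

For the energies that now come in, unless something else is named, an energy here is an electronic energy at ωB97M-V/def2-TZVP on geometries from B3LYP-D3(BJ)/def2-SVP in the gas phase and a barrier is counted from the separated molecules. The blind forecast that the substituted carbon at substituted nitrogen path would have the lower barrier does not hold: the barrier in electronic energy above the separated molecules at ωB97M-V/def2-TZVP//B3LYP-D3(BJ)/def2-SVP in the gas phase on the substituted carbon at substituted nitrogen path, 17.0 kcal/mol, and that on the substituted carbon at terminal nitrogen path, 18.0 kcal/mol, are about the same. Set side by side, the barrier in electronic energy above the separated molecules at ωB97M-V/def2-TZVP//B3LYP-D3(BJ)/def2-SVP in the gas phase of the substituted carbon at terminal nitrogen path and that of the substituted carbon at substituted nitrogen path lie 1.0 kcal/mol apart, which counts as about the same. In the calculation, the substituted carbon at substituted nitrogen path and the substituted carbon at terminal nitrogen path lie too close to name a winner.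

Next, what do the two saddle points look like? By bond order is meant the Wiberg bond order in the IAO basis, by charge the IAO charge, at B3LYP-D3(BJ)/def2-SVP. The transition state is early in both paths. Measured at the saddle point, N3-C2 at the transition state of the substituted carbon at substituted nitrogen path, 2.05 Å, is shorter than N4-C9, 2.33 Å. Turning to the other path, N4-C2 at the transition state of the substituted carbon at terminal nitrogen path, 2.21 Å, is longer than N3-C9, 2.15 Å. On the progress of these two bonds, at the transition state of the substituted carbon at terminal nitrogen path, N3-C9 and N4-C2 are about equally far along.

Now the charges at the two saddle points, starting with the azide. For N4, the charge on N4 at the transition state of the substituted carbon at terminal nitrogen path, -0.17 e, is more positive than that at the transition state of the substituted carbon at substituted nitrogen path, -0.20 e. For N3, the charge on N3 at the transition state of the substituted carbon at substituted nitrogen path, -0.12 e, and that at the transition state of the substituted carbon at terminal nitrogen path, -0.13 e, are about the same. The alkyne carbons carry -0.20 e on C2 at the transition state of the substituted carbon at substituted nitrogen path and 0.01 e on C9. The same two carbons carry -0.17 e on C2 at the transition state of the substituted carbon at terminal nitrogen path and -0.03 e on C9.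

As for the two triazoles themselves, the reaction energy in electronic energy between the separate, relaxed molecules of the two sides at ωB97M-V/def2-TZVP//B3LYP-D3(BJ)/def2-SVP in the gas phase on the substituted carbon at substituted nitrogen path, -71.1 kcal/mol, and that on the substituted carbon at terminal nitrogen path, -70.5 kcal/mol, are about the same. A second pair of barriers completes the answer: the barrier in electronic energy above the separated molecules at B3LYP-D3(BJ)/def2-SVP in the gas phase on the substituted carbon at terminal nitrogen path, 11.8 kcal/mol, is higher than that on the substituted carbon at substituted nitrogen path, 10.6 kcal/mol.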